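Start with the drawing: `Br[C:4]([CH:3]=[CH2:9])=[CH2:8].c1coc([CH:2]=[S:5])n1>>Br[C:4]1=[CH:3][CH2:9][S:5][C@@H:2](c2ncco2)[CH2:8]1`. Partner A is `[CH2:9]=[CH:3][C:4](=[CH2:8])Br`, which bears C3, C4, C8 and C9, and partner B is `[S:5]=[CH:2]c1ncco1`, which bears C2 and S5. Bromine sits on C4, the carbon between C3 and C8. C8 and C9 are the two methylene ends: C8 hangs on C4, the bromine carbon, and C9 hangs on C3, which carries a hydrogen. C2 carries a hydrogen and the oxazole ring and is double-bonded to S5. The ring carbon attached to C2 stands between the ring oxygen and the ring nitrogen. As drawn, from left to right, this step is a hetero-Diels-Alder reaction of a diene with a thiocarbonyl compound.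

Bond bookkeeping: two bonds form, C8-C2 and C9-S5, and none breaks as drawn. C2-S5 drops to a single bond. C8-C4 and C3-C9 each drop to a single bond, and C4-C3 rises to a double bond. The product ring has six atoms: C2, S5, C9, C3, C4 and C8. Bromine stays on C4.

Open questions. Which new bond has come further at the saddle point? Which partner gives up electrons? What does it cost to bend each partner into shape? How high is the barrier, and where does the step end?

Now the saddle point, an exo structure whose reacting atoms form a ring of six. The optimised geometry has 2.59 Å for C8-C2 and 2.25 Å for C9-S5 at the transition state. Compare a C8-C2 distance of 1.54 Å at the product end of the path and a C9-S5 distance of 1.85 Å. Charges are IAO charges and bond orders are Wiberg bond orders in the IAO basis. In those terms the new bonds stand at C8-C2 with a bond order of 0.22 at the transition state and C9-S5 with a bond order of 0.49. At the transition state, C8-C2 is less advanced than C9-S5. C8-C2 has covered 22% of the way to its product bond order at the transition state, and C9-S5 has covered 50% of the way to its product bond order. The carbon chain of partner A has C4-C3 with a bond order of 1.30, C8-C4 with a bond order of 1.60 and C3-C9 with a bond order of 1.42. The two forming bonds have made 36% of their change in bond order on average, and the transition state is early.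

Which way does charge go? Partner A has given up 0.08 e of charge at the transition state, and partner B has taken up 0.08 e of charge at the transition state.

Energies next. Unless something else is named, an energy here is a free energy (low modes after Grimme, 1 M) at B3LYP-D3(BJ)/def2-SVP in the gas phase and a barrier is counted from the separated molecules. On the bending, the electronic distortion energy of partner A at B3LYP-D3(BJ)/def2-SVP in the gas phase, 14.0 kcal/mol, is larger than that of partner B, 4.0 kcal/mol. Against that cost stands an electronic interaction energy of -16.5 kcal/mol between the two distorted partners at the transition state at B3LYP-D3(BJ)/def2-SVP in the gas phase.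

How high is the climb? The barrier in free energy (low modes after Grimme, 1 M) above the separated molecules in the gas phase, always with the saddle point and the minima on both sides as optimised at B3LYP-D3(BJ)/def2-SVP, comes to 14.6 kcal/mol at B3LYP-D3(BJ)/def2-SVP, 18.1 kcal/mol at M06-2X/6-31G(d), 19.4 kcal/mol at M06-2X/def2-TZVP and 20.0 kcal/mol at ωB97M-V/def2-TZVP. The step ends with a -24.1 kcal/mol reaction energy at B3LYP-D3(BJ)/def2-SVP in the gas phase, in free energy (low modes after Grimme, 1 M), between the separate, relaxed molecules of the two sides.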